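`C[Si](C)(C)OC[C@:6]1(F)[N:8]=[N:9]1`

What changes at C6 in the step below, and what stands on each side of it? As drawn, C6 bears a fluorine atom and a methylene group whose oxygen carries a trimethylsilyl group, and its two remaining bonds run to N8 and N9. The step as drawn is `C[Si](C)(C)OC[C@:6]1(F)[N:8]=[N:9]1>>C[Si](C)(C)OC[C:6]F.[N:8]#[N:9]`. The step drawn here, read from left to right, is a loss of dinitrogen from a diazirine to a carbene. The reactant `C[Si](C)(C)OC[C:6]1(F)[N:8]=[N:9]1` holds a three-membered ring. In that ring N8 and N9 are joined by a double bond, and C6 is the one carbon. No atom of this molecule carries a formal charge. The product side has two molecules. One is the carbene `C[Si](C)(C)OC[C:6]F`, a silyl ether in which C6 is drawn with two bonds and no hydrogen. The other is dinitrogen, `[N:8]#[N:9]`, in which N8 and N9 are drawn with a triple bond. N8 and N9 end up in this one molecule, and every other atom of the reactant stands in the carbene. Two bonds are gone on the product side, C6-N8 and C6-N9, and the ring is gone with them. No new pair of atoms is joined: N8-N9 stands on both sides, drawn double in the reactant and triple in the product. The two reaction energies told here are taken between the separate, relaxed molecules of the two sides, as the product side's energy less the reactant side's; in this class one molecule becomes two; the level is B3LYP-D3(BJ)/def2-SVP in the gas phase, for geometries and harmonic frequencies too. The correction of this step is -4.6 kcal/mol: its reaction energy is 13.0 kcal/mol in electronic energy and 8.4 kcal/mol with zero-point energy. The correction is a change in zero-point energy, the energy that every vibration keeps even at absolute zero: one molecule ends as two, so some vibrations have turned into free motion, and the product side holds less zero-point energy. Taking every class together, over 8,144 computed steps in which one molecule becomes two, none larger than 24 non-hydrogen atoms, the middle one of the corrections is -3.8 kcal/mol; four in five stay between -5.0 kcal/mol and -2.4 kcal/mol; so a step of no known class is estimated by its electronic reaction energy less 3.8 kcal/mol, with 1.4 kcal/mol as the margin. Set apart as this class, 107 counted steps show a median correction of -4.1 kcal/mol, with -4.4 kcal/mol to -3.2 kcal/mol for four in five; this step lies under that range. To estimate the reaction energy with zero-point energy of a further step of this class, take 4.1 kcal/mol off its electronic reaction energy and allow 0.9 kcal/mol (how far that range reaches from its median); such a margin covers the correction alone and says nothing of how accurate either reaction energy is. Here the rule by the count of molecules yields 9.2 kcal/mol and the calculation 8.4 kcal/mol: a gap of 0.8 kcal/mol, inside that rule's margin of 1.4 kcal/mol. With the class known, 13.0 kcal/mol less 4.1 kcal/mol comes to 8.9 kcal/mol, which leaves 0.5 kcal/mol to the computed 8.4 kcal/mol, inside the class's margin of 0.9 kcal/mol; the nearer estimate is the class's; a step beyond the end of the class's range that lies nearer the median can still lie inside the class's margin, which is that range's longer side. B3LYP-D3(BJ)/def2-SVP puts this step's electronic reaction energy too high: on the same geometries ωB97M-V/def2-TZVP gives +6.5 kcal/mol.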